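`CC/[CH:9]=[N+:4](/C)[O-:6].NC(=O)[CH:8]=[CH2:3]>>CC[C@H:9]1[N:4](C)[O:6][C@H:8](C(N)=O)[CH2:3]1`

`C/[CH:9]=[N+:4](/C)[O-:6].NC(=O)[CH:8]=[CH2:3]>>C[C@H:9]1[N:4](C)[O:6][C@H:8](C(N)=O)[CH2:3]1`

Each of the two reactions drawn here, read from left to right, is a 1,3-dipolar cycloaddition of a nitrone to an alkene.

What stays the same in both reactions is the alkene, acrylamide, with its carbamoyl group on C8 and an unsubstituted methylene end at C3. The core of the nitrone is also shared: O6, formally negative, is bonded to N4, formally positive, and N4 carries a methyl group and a double bond to C9. Two bonds form in the same step, alike in both members: C9-C3 and O6-C8. No bond breaks as drawn. C9-N4 drops to a single bond, and C3-C8 drops to a single bond. The formal charges on N4 and O6 are gone in the products. The one group that is changed stands on C9: an ethyl group in the ethyl member, a methyl group in the methyl member, with one hydrogen as the other substituent in each. C9 is itself an atom that gains a bond, and the change therefore sits directly on a reacting atom. Each product is a saturated ring of five atoms running O6, N4, C9, C3, C8, drawn with defined configuration at C9 and C8.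

A barrier means, for both members, the height above the separated molecules; the level and the medium stay the same throughout: B3LYP-D3(BJ)/def2-SVP, in the gas phase; which barrier is the lower is said only for gaps over 1.0 kcal/mol; the geometries come from B3LYP-D3(BJ)/def2-SVP for both kinds of energy, the harmonic frequencies from the same level; a free energy here means 298.15 K and an ideal gas at 1 atm for every molecule; two freely moving molecules have become one body at the saddle point, which trades translation and rotation for vibration, and the free energy counts this trade where the electronic energy does not.

The ethyl member's barrier stands at 2.1 kcal/mol and the methyl member's at 2.6 kcal/mol in electronic energy: the two lie 0.5 kcal/mol apart, too close to call.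

In free energy the barrier is 17.1 kcal/mol for the ethyl member and 18.2 kcal/mol for the methyl member; the ethyl member's is the lower by 1.1 kcal/mol.

From electronic energy to free energy the ethyl member's barrier moves by +15.0 kcal/mol and the methyl member's by +15.6 kcal/mol; the methyl member's barrier less the ethyl member's makes a gap of +0.5 kcal/mol before the change and of +1.1 kcal/mol after, a move of 0.6 kcal/mol.

With 161 pairs of 208 reactions of this class counted, the sizes of the moves have these medians: 14.5 kcal/mol for a barrier, 0.5 kcal/mol for a gap; for eight of ten gaps the move is 0.8 kcal/mol or less; of the 97 pairs whose gap is called in electronic energy, the order in free energy is the same in 80, the reverse in none and too close to call in 17; this pair is one of those counted.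

When a further pair of the class is taken up, carry the gap over from electronic energy to free energy unchanged and allow 0.8 kcal/mol, which covers eight cases of ten; a barrier by itself moves by 14.5 kcal/mol in the median, at least twice as far as a gap (0.5 kcal/mol); these numbers leave aside how near the harmonic treatment comes to the truth.

This pair's gap moves by 0.6 kcal/mol, within the allowance of 0.8 kcal/mol; in electronic energy the two are too close to call; in free energy the ethyl member has the lower barrier.

How often such an estimate holds was counted on some computed cases of the class; for further cases it may hold less often.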